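`FC(F)(F)[C:5]([CH:2]=[C:9]=[O:6])=[O:4].[CH2:7]=[O:1]>>FC(F)(F)[C:5]1=[CH:2][C:9](=[O:6])[O:1][CH2:7][O:4]1`

`COC(=O)C[C:5](=[O:4])[CH:2]=[C:9]=[O:6].[CH2:7]=[O:1]>>COC(=O)C[C:5]1=[CH:2][C:9](=[O:6])[O:1][CH2:7][O:4]1`

The two reactions drawn here belong to one class: read from left to right, each is a [4+2] cycloaddition of an alpha-oxoketene with a carbonyl compound to a 1,3-dioxin-4-one.

One change separates the two drawings: the group on C5. The trifluoromethyl member has a carbon with three fluorines attached to C5. The (methoxycarbonyl)methyl member has a methylene attached to C5, and that methylene carries a methyl ester group. Everything else is drawn alike.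

Each left-hand side has two molecules. One is the alpha-oxoketene: C9 is the ketene carbon, double-bonded to O6 and to C2, and C2 is attached to the ketone carbon C5, which bears O4. The other is formaldehyde, C7 double-bonded to O1, the same molecule in both members.

Same bond changes in both members: two bonds form, O4-C7 and C9-O1. No bond breaks outright. O4-C5 drops to a single bond, C7-O1 drops to a single bond, and C2-C9 drops to a single bond. C5-C2 rises to a double bond.

The changed group sits on C5, an atom that makes neither new bond, directly next to O4, which makes one of them.

Each product is a six-membered ring with two ring oxygens, a methylene carbon between them, a carbon-carbon double bond and a carbonyl outside the ring. Going round it: C5, C2, C9, O1, C7, O4, with the changed group on C5.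

No structure is optimised anew for either level: the geometries are those of B3LYP-D3(BJ)/def2-SVP; both members' barriers are counted from the separated molecules; no lower barrier is named where the two lie within 1.0 kcal/mol; the numbers compared are electronic energies in the gas phase.

At M06-2X/def2-TZVP the barrier is 3.0 kcal/mol for the trifluoromethyl member and 4.7 kcal/mol for the (methoxycarbonyl)methyl member, a gap of 1.7 kcal/mol with the trifluoromethyl member as the lower.

At ωB97M-V/def2-TZVP, the trifluoromethyl member has a barrier of 2.3 kcal/mol and the (methoxycarbonyl)methyl member one of 3.6 kcal/mol; the trifluoromethyl member's is the lower by 1.3 kcal/mol.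

The trifluoromethyl member's barrier moves by -0.7 kcal/mol from M06-2X/def2-TZVP to ωB97M-V/def2-TZVP, the (methoxycarbonyl)methyl member's by -1.1 kcal/mol; the gap, the (methoxycarbonyl)methyl member's barrier less the trifluoromethyl member's, goes from +1.7 kcal/mol to +1.3 kcal/mol: a move of 0.4 kcal/mol.

Taking the counted pairs of the class together, 628 pairs of 377 reactions, the same change of level moves a barrier by 1.3 kcal/mol in the median and a pair's gap by 0.3 kcal/mol, sizes without sign; eight of ten gaps move by 0.6 kcal/mol or less; the order that is called at M06-2X/def2-TZVP, in 302 pairs, stands at ωB97M-V/def2-TZVP in 245, is turned round in none and is too close to call in 57; this pair is among those counted.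

When a further pair of the class is taken up, the gap at ωB97M-V/def2-TZVP is usually found within 0.6 kcal/mol of the gap at M06-2X/def2-TZVP; the barriers themselves move at least twice as far: 1.3 kcal/mol in the median against 0.3 kcal/mol; these numbers are on the change of level alone, not on how true either level is.

For this pair the gap's move is 0.4 kcal/mol: within the 0.6 kcal/mol of eight in ten; the order of the two holds, with the trifluoromethyl member the lower at M06-2X/def2-TZVP as at ωB97M-V/def2-TZVP.

How often such an estimate holds was counted on some computed cases of the class; for further cases it may hold less often.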